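In `COCc1cccc([C:9]#[N+:1][S-:2])c1.[CH:4]#[CH:5]>>COCc1cccc(-[c:9]2[n:1][s:2][cH:5][cH:4]2)c1`, the bonds C9-C4 and S2-C5 have to be made; what else changes at the labelled atoms, and how high is the barrier?

C9-C4 and S2-C5 are the two bonds that form, and every atom of both molecules ends up in the product.

As drawn, from left to right, this step is a 1,3-dipolar cycloaddition of a nitrile sulfide to an alkyne.

The molecule `COCc1cccc([C:9]#[N+:1][S-:2])c1` has a benzene ring with two substituents in a meta relation. One is a methoxymethyl group, an oxygen between a methyl group and a methylene attached to the ring; none of its atoms carries a label, and none of its bonds changes. The other is the three-atom chain of C9, N1 and S2. C9 is bonded to the benzene ring and joined to N1 by a triple bond. N1 bears a formal positive charge and is singly bonded to S2, which bears a formal negative charge. C9, N1 and S2 carry no hydrogen, and N1 and S2 carry no substituent.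

The partner `[CH:4]#[CH:5]` is acetylene: C4 and C5 are joined by a triple bond, and each bears one hydrogen and no other group. C9 and S2 are the two ends of the chain, and these ends are the atoms that take up the alkyne, C9 at C4 and S2 at C5. C9-N1 and C4-C5 are triple bonds in the reactants and ring bonds in the product, and no bond is broken outright.

The product `COCc1cccc(-[c:9]2[cH:4][cH:5][s:2][n:1]2)c1` holds a new five-membered ring of three carbons, N1 and S2. C9 now bears the benzene ring with its methoxymethyl group, C4 and C5 each keep their hydrogen, and N1 and S2 are neutral as drawn.

Both barriers count from the separated molecules, at B3LYP-D3(BJ)/def2-SVP, with geometries and harmonic frequencies of that level, as ideal gases at 298.15 K and 1 atm each; in this class two molecules meet at the saddle point. From electronic to Gibbs free energy a barrier adds three changes: zero-point energy, thermal enthalpy, and entropy times minus the temperature. In electronic energy 6.3 kcal/mol, in free energy 16.8 kcal/mol: this reaction's correction comes to +10.5 kcal/mol. By itself the entropy term is +10.5 kcal/mol: two molecules that moved freely are one unit at the saddle point, and that motion is now vibration. Over 337 counted reactions of the class: a median of +12.0 kcal/mol, +10.6 kcal/mol to +13.8 kcal/mol for four in five; here it lies under that range. Adding 12.0 kcal/mol to the electronic barrier of each of these reactions gave the one in free energy to within 1.8 kcal/mol in at least four cases in five: the margin to keep. Here: 18.3 kcal/mol by the sum, 16.8 kcal/mol by the calculation: 1.5 kcal/mol apart, inside the margin; the margin is the longer of that range's two sides from the median, so a reaction beyond the end nearer the median can still lie inside it.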